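`C1CC(/[CH:9]=[S+:6]/[O-:7])C1.FC(F)(F)[C:4]#[CH:5]`

The ring of five atoms in which the bonds change is made up of C9, S6 and O7 from one molecule and C4 and C5 from the other. The three-atom unit belongs to the sulfine `[O-:7]/[S+:6]=[CH:9]/C1CCC1`, a thiocarbonyl oxide. Its carbon C9 bears one hydrogen and a cyclobutyl group and is double-bonded to S6; S6 carries a positive formal charge and is bonded to O7, which carries a negative formal charge. As drawn, the cyclobutyl group stands trans to the oxygen across the carbon-sulfur double bond. That group is a saturated ring of four carbons and takes part in none of the bond changes. The two-atom unit belongs to the alkyne `[CH:5]#[C:4]C(F)(F)F`, whose triple bond joins C4 and C5. C4 bears the trifluoromethyl group, and C5, the terminal carbon, bears a hydrogen.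

In the reaction `C1CC(/[CH:9]=[S+:6]/[O-:7])C1.FC(F)(F)[C:4]#[CH:5]>>FC(F)(F)[C:4]1=[CH:5][O:7][S:6][C@H:9]1C1CCC1`, two bonds form. The new bond C9-C4 joins the carbon end of the sulfine to the substituted alkyne carbon, and the new bond O7-C5 joins its oxygen end to the terminal alkyne carbon. C9-S6 drops to a single bond, and C4-C5 drops to a double bond. What the drawing shows is the connectivity at the two ends of the step.

The product `FC(F)(F)[C:4]1=[CH:5][O:7][S:6][C@H:9]1C1CCC1` is a neutral five-membered ring with oxygen and sulfur as neighbours. Going round it, C9 is bonded to S6, S6 to O7, O7 to C5, C5 to C4, and C4 back to C9. The trifluoromethyl group stays on C4, now an alkene carbon, and the hydrogen stays on C5. The cyclobutyl group stays on C9, now a saturated ring carbon with one hydrogen and a single configuration as drawn. These two groups sit on neighbouring ring carbons, C9 and C4.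

This reaction's class has a card, which rests on 49 reactions of our own computing; each is, as drawn, a 1,3-dipolar cycloaddition of a sulfine (a thiocarbonyl oxide) to an alkyne, and has a path that joins its two ends; all of them are computed here along the path that bonds the substituted carbon of the alkyne to the carbon end of the dipole, and vary in the group trans to the oxygen on the thiocarbonyl S-oxide's hydrogen-bearing carbon and in the group on the triple bond. At ωB97M-V/def2-TZVP//B3LYP-D3(BJ)/def2-SVP in the gas phase, all energies are electronic; a barrier counts from the separated molecules. The card's barriers have a median of 16.8 kcal/mol; eight of ten lie between 14.8 kcal/mol and 23.4 kcal/mol. With each member left out in turn, the median of the others misses its barrier by 2.6 kcal/mol on the mean and comes within two kcal/mol for 53% of them. For this reaction the estimate, the median of the other members, is 16.8 kcal/mol. Computed for this reaction itself, the barrier is 17.5 kcal/mol. That lies inside the span of the card's middle eight tenths. The estimate missed by 0.7 kcal/mol, too low; that is smaller than the card's mean error of 2.6 kcal/mol. At the saddle point, for C9-C4 eight of ten of the card's reactions have 2.29 Å to 2.43 Å, the card estimates 2.35 Å, and the calculation gives 2.34 Å; for O7-C5 eight of ten of the card's reactions have 1.92 Å to 2.09 Å, the card estimates 2.02 Å, and the calculation gives 2.05 Å. By how far its bonds have changed, this is an early transition state.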